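Problem. The vinyl ether `C=COCN(C)C` gives formaldehyde and an enamine: `C=[CH:1][O:4][CH2:7][N:2](C)C>>[O:4]=[CH2:7].C=[CH:1][N:2](C)C`. How high is the barrier above the reactant, and of the two bonds N2-C1 and C7-N2, which is further along at the transition state? The saddle point and the energies are the RGD1 data set's: electronic energies at B3LYP-D3/TZVP in the gas phase, each side as the set optimised it, each molecule on its own. The set assigned the saddle point to this reaction with a trained classifier and reports no path followed from it at a DFT level. Bond orders (Wiberg, IAO basis) and IAO charges are ours, at B3LYP-D3(BJ)/def2-SVP on the set's geometries.

Solution. Read the drawn structures side by side. In the reactant O4 sits between the vinyl carbon C1 and the methylene carbon C7, and C7 carries the dimethylamino nitrogen N2. In the products N2 is bonded to C1, and O4 and C7 make up formaldehyde. So N2-C1 forms, C1-O4 breaks and C7-N2 breaks. The reacting atoms C1, O4, C7 and N2 close a ring of four atoms at the transition state.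

The forecaster reasoned that a four-centre arrangement has poor orbital overlap and that substitution at a vinyl carbon is difficult, so the climb should be costly. It reasoned that the lone pair on nitrogen could reach C1 while the bond from nitrogen to the methylene carbon was still partly intact, which should ease the cost somewhat. For the geometry the forecaster pictured both breaking bonds as clearly stretched, and it expected the ring to limit how long either could become.

For the height of the step the calculation gives a 55.1 kcal/mol barrier above the reactant. The blind forecast of 68.0 kcal/mol for the barrier was 12.9 kcal/mol too high. The two sides differ by a reaction energy that comes to 11.8 kcal/mol. The way back has a reverse barrier of 43.3 kcal/mol above the separate products.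

Next, the ring at the saddle point. The optimised structure has lengths of 1.69 Å for N2-C1 and 1.75 Å for C1-O4 and 1.51 Å for C7-N2 at the transition state. On the vinyl carbon's bond to oxygen, the forecast of 1.90 Å for C1-O4 was 0.15 Å too long, which counts as a hit. For the bond between methylene carbon and nitrogen: the forecast of 2.00 Å for C7-N2 was 0.49 Å too long.

How far has each bond come in bond order? N2-C1 has made 57% of its change in bond order, and C7-N2 has made 13% of its change in bond order. N2-C1 is further along than C7-N2 at the transition state.

Answer: a barrier of 55.1 kcal/mol above the reactant at B3LYP-D3/TZVP; N2-C1 further along than C7-N2 at the transition state.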